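Acetonitrile oxide, `C[C:4]#[N+:8][O-:3]`, is a small molecule with one group to look at: a methyl group on C4. C4 is triple-bonded to N8, and N8 is bonded to O3. As drawn, N8 carries the formal plus charge and O3 the formal minus charge.

The partner, `COC(=O)[C:5]1=[CH:6]CCC1=O`, is a cyclopentenone, a five-membered carbon ring with a ketone and one double bond, which runs between C5 and C6. C5 is the ring carbon right beside the ketone carbonyl, and it also carries a methyl ester group, leaving it with no hydrogen. C6 carries one hydrogen and is joined to a ring methylene. A second methylene links that one to the ketone carbon, and the ketone carbon closes the ring back onto C5.

The chain C4, N8, O3 adds across the double bond of the ring. C4 joins the carbon with the ester group, and C4-C5 forms. O3 joins the carbon with the hydrogen, and O3-C6 forms. C5-C6 drops to a single bond, and C4-N8 drops to a double bond.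

The whole reaction reads `C[C:4]#[N+:8][O-:3].COC(=O)[C:5]1=[CH:6]CCC1=O>>COC(=O)[C@@:5]12C(=O)CC[C@@H:6]1[O:3][N:8]=[C:4]2C`, and the product is `COC(=O)[C@@:5]12C(=O)CC[C@@H:6]1[O:3][N:8]=[C:4]2C`. It has two five-membered rings that share C5 and C6. The new ring runs C4, N8, O3, C6, C5, with the oxygen and nitrogen side by side. The methyl group stays on C4. The ester group stays on C5, which now has four carbon neighbours: the ester carbon, the ketone carbon, C4 and C6. The ketone stays in the carbon ring, right beside C5. C6 keeps its hydrogen and now carries O3. Both C5 and C6 are drawn as stereocentres.

This reaction's class has a card, which rests on 31 reactions of our own computing; each is, as drawn, a 1,3-dipolar cycloaddition of a nitrile oxide to an alkene, and has a path that joins its two ends; all of them pair a nitrile oxide with a cyclic enone, come from parent structures in which the group on the nitrile oxide's carbon and the group on the double-bond carbon beside the carbonyl carbon of the cyclopentenone are varied, and have 13 to 17 non-hydrogen atoms in all. Energies are electronic energies at ωB97M-V/def2-TZVP//B3LYP-D3(BJ)/def2-SVP in the gas phase; a barrier counts from the separated molecules. On the card the middle eight tenths of the barriers run from 7.8 kcal/mol to 14.8 kcal/mol, around a median of 11.9 kcal/mol. Tried on its own members, each left out in turn, the median of the others misses the calculated barrier by 2.2 kcal/mol on the mean; 58% of these estimates lie within two kcal/mol. For this reaction the estimate, the median of the other members, is 11.9 kcal/mol. The barrier from the calculation itself is 6.4 kcal/mol. This barrier lies under the lower end of the span in which eight of ten of the card's barriers lie. The estimate came out 5.5 kcal/mol too high, a miss larger than the card's mean error of 2.2 kcal/mol. At the saddle point, for C4-C5 the card's middle eight tenths run from 2.10 Å to 2.29 Å, the card's estimate is 2.20 Å, the calculated length 2.25 Å; for O3-C6 the card's middle eight tenths run from 2.11 Å to 2.58 Å, the card's estimate is 2.41 Å, the calculated length 2.07 Å. Judged by how far the bond changes have come, the transition state is early.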